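The bonds to be made and broken are read from the labelled atoms of `O[c:7]1[cH:9][n:4][nH][c:8]1O>>O[C:7]1=[CH:9][N:4]2N[C@:8]21O`. This step is classed by the bonds that change in it: a carbon-nitrogen bond forms, an aromatic carbon-carbon bond becomes a double bond, an aromatic carbon-carbon bond becomes a single bond, two aromatic carbon-nitrogen bonds become single bonds and an aromatic nitrogen-nitrogen bond becomes a single bond; the other members are steps that start from one molecule, taken from two public data sets and computed anew, that share this pattern. The class takes in which changing bonds share an atom and leaves out all else in a structure; in size the members go up to 10 non-hydrogen atoms. The reactant is a pyrazole: a five-membered aromatic ring of three carbons and two neighbouring nitrogens. Going round from N4, the ring runs through C9, C7 and C8 to the nitrogen that carries hydrogen, which is bonded back to N4. C9 bears a hydrogen, while C7 and C8, neighbours in the ring, each bear a hydroxyl group. N4 bears no hydrogen. N4 and C8 are separated by one ring atom on one side, the nitrogen that carries hydrogen, and by C9 and C7 on the other. The one bond to be made is C8-N4, which joins these two atoms directly; none breaks outright. C8-C7 drops to a single bond, C9-N4 drops to a single bond, and C7-C9 rises to a double bond. The product is bicyclic, and the new C8-N4 bond is shared by its two rings: a three-membered ring closed through the nitrogen that carries hydrogen, and a four-membered ring closed through C7 and C9. C8 now bears four single bonds, one of them to its hydroxyl group, and N4 bears three single bonds. B3LYP-D3(BJ)/def2-SVP for energies, geometries and harmonic frequencies alike, an ideal gas at 298.15 K and 1 atm; in this class one molecule passes through the saddle point, and barriers count from the minimum at the reactant end of the path. The Gibbs free energy of activation is the electronic barrier plus the changes in zero-point energy and thermal enthalpy, plus the entropy term, which is minus the temperature times the change in entropy. In electronic energy the barrier is 97.0 kcal/mol, in free energy 94.3 kcal/mol: this step's correction comes to -2.7 kcal/mol. 54 steps counted for the class: a median correction of -2.9 kcal/mol, four in five between -3.5 kcal/mol and -1.8 kcal/mol; this step's correction lies inside that range. The rule to carry over: electronic barrier less 2.9 kcal/mol gives the barrier in free energy, within 1.1 kcal/mol for at least four in five counted steps. The rule's answer for this step is 94.1 kcal/mol, the calculated barrier 94.3 kcal/mol; they part by 0.2 kcal/mol: inside the margin.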